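The forecaster thought of a ring closure as soon as it saw the two structures. The reaction is `Cl[C:6]#[N+:2][O-:8].CC(C)C(=O)[CH:3]=[CH2:4]>>CC(C)C(=O)[C@@H:3]1[O:8][N:2]=[C:6](Cl)[CH2:4]1`. As drawn, two bonds form, C6-C4 and O8-C3, and the product holds a five-membered ring in which the acyl group stands on C3, the carbon joined to O8. The chlorine stays on C6.

What would somebody without a computer make of this? The forecaster reasoned that the carbonyl group on C3 should polarise the alkene. It reasoned that the chlorine should make C6 more electrophilic, so that the carbon-carbon contact would be tighter than the oxygen-carbon contact at the saddle point. The forecaster argued that positive character at C3 would develop only weakly, so the oxygen should stay further out. The forecaster thought that the conjugated ketone would bring down the acceptor orbital of the alkene, so it expected an easy climb. It reasoned that additions of this kind would release much energy, and it therefore expected a reactant-like geometry with long forming bonds.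

That is the reasoning. What has to be known to test it? To begin with, names for the two molecules: partner A is `[O-:8][N+:2]#[C:6]Cl`, which bears N2, C6 and O8, and partner B is `[CH2:4]=[CH:3]C(=O)C(C)C`, which bears C3 and C4. The reacting atoms form a ring of five atoms at the saddle point, and there the carbonyl group of partner B is s-cis to the reacting C3-C4 double bond.

The next question is where the carbon of partner A stands relative to the methylene end of partner B. The optimised saddle point has C6-C4 at 2.26 Å at the transition state, and in the ring that results the same pair of atoms shows C6-C4 at 1.50 Å at the product end of the path. On this distance, the blind forecast of 2.20 Å for C6-C4 at the transition state was 0.06 Å too short, which counts as a hit.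

And the oxygen? The same structure shows O8-C3 at 2.50 Å, against O8-C3 at 1.45 Å at the product end of the path. The blind forecast of 2.48 Å for O8-C3 at the transition state was 0.02 Å too short, which counts as a hit.

Distances alone do not tell how much bonding exists. For that a measure is needed: bond orders are Wiberg bond orders in the IAO basis and charges are IAO charges, at B3LYP-D3(BJ)/def2-SVP. By this measure the saddle point carries a C6-C4 bond order of 0.25 at the transition state and an O8-C3 bond order of 0.14. Counted as a share of the whole way, C6-C4 has made 24% of its change in bond order, and O8-C3 has made 15% of its change in bond order. The bonds already present can be asked as well: the alkene shows a C4-C3 bond order of 1.68, and partner A shows a C6-N2 bond order of 2.08 and an O8-N2 bond order of 1.43. Then on average the two forming bonds stand at 20% of their change in bond order. Concerning the place of the saddle point on the path, the blind forecast that the transition state would be early holds: this is an early transition state.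

Does charge pass from one molecule to the other? The calculation finds a net charge of 0.01 e on partner A at the transition state and a net charge of -0.01 e on partner B at the transition state.

How high is the climb? Before any energy is named, the convention must be fixed: energies are given in electronic energy at ωB97X-D/def2-TZVP//B3LYP-D3(BJ)/def2-SVP in the gas phase, unless something else is named, and a barrier is counted from the separated molecules. What does it cost to bend each molecule into shape? It takes 10.5 kcal/mol of electronic energy to distort partner A into its transition-state shape at B3LYP-D3(BJ)/def2-SVP in the gas phase. It takes 2.0 kcal/mol of electronic energy to distort partner B into its transition-state shape at B3LYP-D3(BJ)/def2-SVP in the gas phase. Against these stands an electronic interaction energy of -12.7 kcal/mol between the two distorted partners at the transition state at B3LYP-D3(BJ)/def2-SVP in the gas phase.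

How much energy does the closure give back? The computed answer is a reaction energy of -55.9 kcal/mol in electronic energy between the separate, relaxed molecules of the two sides at ωB97X-D/def2-TZVP//B3LYP-D3(BJ)/def2-SVP in the gas phase.

A sceptic also asks whether the height depends on the method. One other functional in a triple-zeta basis yields a 7.5 kcal/mol barrier in electronic energy above the separated molecules at M06-2X/def2-TZVP//B3LYP-D3(BJ)/def2-SVP in the gas phase. The method of the convention yields a 6.8 kcal/mol barrier in electronic energy above the separated molecules at ωB97X-D/def2-TZVP//B3LYP-D3(BJ)/def2-SVP in the gas phase. For this height, the blind forecast of 12.5 kcal/mol for the barrier in electronic energy above the separated molecules at ωB97X-D/def2-TZVP//B3LYP-D3(BJ)/def2-SVP in the gas phase was 5.7 kcal/mol too high.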